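What does the elementary step `c1cnc(s1)NC(=O)c1no[c:3]([CH:9](C)C)c1.[N:5]1(C(=O)c2c(C1=O)cccc2)[O:1]>>n1c(NC(c2no[c:3](c2)[C:9](C)C)=O)scc1.c1cccc2c1C(=O)[N:5](C2=O)[OH:1]` involve, what does its transition state look like, and how high is its barrier?

The bond H9-O1 forms and the bond C9-H9 breaks. This is a hydrogen atom transfer to the phthalimide N-oxyl radical. The carbon that gives up the hydrogen, C9, carries two methyl groups and is bonded to C3. The substrate contains a five-membered ring with a nitrogen and an oxygen side by side, and the nitrogen of an amide group on that ring carries another five-membered ring, with nitrogen and sulfur in it. C3 belongs to the ring with the adjacent nitrogen and oxygen and is bonded to that oxygen. On the other partner, O1 is bonded to N5, and N5 is bonded to both carbonyl carbons of the phthalimide oxyl. O1 carries no hydrogen in the reactant and one in the product.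

Two questions are open at this stage. How long are C9-H9 and H9-O1 in the transition state? And what of C9-C3 and N5-O1, the bonds beside the reacting atoms, each drawn as a single bond on both sides: do their lengths change?

The saddle point shows H9-O1 of length 1.23 Å and C9-H9 at 1.31 Å at the saddle. Beside these stand C9-H9 measuring 1.09 Å at the path's start and H9-O1 measuring 0.97 Å at the end of the path. On the carbon side, the computation finds C9-C3 of length 1.49 Å in the path's first minimum, C9-C3 measuring 1.46 Å at the saddle point and C9-C3 measuring 1.39 Å at the path's end. On the oxyl side, the optimised structures have an N5-O1 distance of 1.25 Å at the path's reactant end, N5-O1 measuring 1.32 Å at the saddle and N5-O1 measuring 1.36 Å at the end of the path.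

What remains is the energy: how large is the barrier, and where does the step finish? For these questions, gas-phase free energy (298 K, 1 atm, low modes treated after Grimme) is meant, counted from the complex of the two partners. The neural network potential OrbMol v2 produced energies and structures. The potential approximates ωB97M-V/def2-TZVPD. A small network taught on like steps at the potential's target DFT level adjusted the electronic energies and left the geometries unchanged. The computation finds an activation barrier of 18.0 kcal/mol. For the whole step it finds a reaction energy of 2.2 kcal/mol, from the first minimum to the last, with the products together as one complex. A single conformer and arrangement of the partners was followed, and a lower one may exist. The thermal terms come from the potential without the correction.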